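`[H]/[N:2]=[CH:4]\C.C=[CH:9][C:7](C)(C)[NH2:8]`

On one side stands an imine: C4 bears a methyl group and a hydrogen, and N2 bears a hydrogen. On the other stands an amine: C7 bears two methyl groups, the amino group with N8, and a vinyl group joined through C9. As drawn, the reaction is `[H]/[N:2]=[CH:4]\C.C=[CH:9][C:7](C)(C)[NH2:8]>>C[C:7](C)=[NH:8].C=[CH:9][CH:4](C)[NH2:2]`. This step is classed by the bonds that change in it: a carbon-carbon bond forms, a hydrogen-nitrogen bond forms, a carbon-carbon bond breaks, a hydrogen-nitrogen bond breaks, a carbon-nitrogen single bond becomes a double bond and a carbon-nitrogen double bond becomes a single bond; the other members are steps that start from two molecules, taken from a public data set and computed anew, that share this pattern. The class takes in which changing bonds share an atom and leaves out all else in a structure; in size the members go up to 10 non-hydrogen atoms.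

Which atoms of the two molecules meet? C4, the double-bonded carbon of the imine, meets C9, the inner carbon of the vinyl group, and C9-C4 forms. N2 of the imine meets H8, one of the two hydrogens on N8, and H8-N2 forms.

What does the amine give up? C7-C9 breaks, which parts the vinyl group from C7. N8-H8 breaks as well, in the same step.

What becomes of the two carbon-nitrogen bonds? C7-N8, drawn single in the amine, rises to a double bond. C4-N2, drawn double in the imine, drops to a single bond.

How are the reacting atoms linked at the saddle point? They form a ring of six atoms, running through C4, N2, H8, N8, C7 and C9.

What is new in the products? One is an imine with two methyl groups on C7 and a hydrogen on N8. The other is an amine in which C4 bears the vinyl group, a methyl group and a hydrogen, and N2 bears two hydrogens, the former H8 among them.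

B3LYP-D3(BJ)/def2-SVP for energies, geometries and harmonic frequencies alike, ideal gases at 298.15 K and 1 atm each; in this class two molecules meet at the saddle point, and barriers count from the separated molecules. From electronic to Gibbs free energy a barrier adds three changes: zero-point energy, thermal enthalpy, and entropy times minus the temperature. This step has an electronic barrier of 51.9 kcal/mol; in free energy it stands at 63.4 kcal/mol: a correction of +11.5 kcal/mol. By itself the entropy term is +13.6 kcal/mol: two molecules that moved freely are one unit at the saddle point, and that motion is now vibration. +10.5 kcal/mol is the median correction over 91 of the class's steps, and +8.4 kcal/mol to +11.7 kcal/mol holds four in five of them; the step told here lies inside that range. For a further step of the class: its electronic barrier plus 10.5 kcal/mol, margin 2.1 kcal/mol: enough in at least four of five counted steps. On this step the rule predicts 62.4 kcal/mol, the calculation finds 63.4 kcal/mol, 1.0 kcal/mol away, inside the margin. On the same geometries the more reliable ωB97M-V/def2-TZVP gives this step an electronic barrier of 64.4 kcal/mol.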